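What happens when these two molecules meet, `C[N:4]=[N+:1]=[N-:7].C[C:8](C1CC1)=[CH2:6]>>C[N:4]1[N:1]=[N:7][CH2:6][C@@:8]1(C)C1CC1`, and how high is the climb?

On seeing the two structures, the forecaster thought of an azide and an alkene that should react slowly. Let me set out what is drawn, and then we can follow that thought. The step drawn here, read from left to right, is a 1,3-dipolar cycloaddition of an azide to an alkene. Partner A is `C[N:4]=[N+:1]=[N-:7]`, which bears N1, N4 and N7, and partner B is `[CH2:6]=[C:8](C)C1CC1`, which bears C6 and C8. Look at the labels in your drawing. Two bonds form, N4-C8 and N7-C6, and the product is a ring of five atoms: N4, N1, N7, C6 and C8. N4 carries a methyl group. C8 carries a methyl group and a cyclopropyl group, and C6 is the methylene end of the alkene.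

Now the forecaster's reasoning, step by step. The forecaster reasoned that the azide would face a large gap between its frontier orbitals and those of the alkene. It reasoned that an alkene with only alkyl groups would offer little polarization to help. The forecaster thought that two molecules joining into one would lose much freedom of motion, and that this loss should add to the barrier in free energy. From all this the forecaster inferred a figure for that barrier.

Then come the lengths. The forecaster argued that C8 would be the harder carbon to reach, with its methyl and its cyclopropyl group. It expected the methylated N4 to come onto that carbon slowly. The forecaster pictured a strongly uneven pair of new bonds at the transition state, with N7-C6 the tighter one and N4-C8 still long. From the lengths it pictured, the forecaster concluded that the transition state would be early.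

Now for the calculation. Turning to the path itself, the path has a single stage. The optimised structure has N4-C8 measuring 2.21 Å at the transition state. The forecast of 2.50 Å for N4-C8 is 0.29 Å longer than the calculated value. The same structure has N7-C6 measuring 2.12 Å. The forecast of 2.12 Å for N7-C6 is exactly the calculated value and counts as a hit. The ring of the product carries N4-C8 measuring 1.49 Å at the product end of the path and N7-C6 measuring 1.48 Å.

How far have the bonds come? Here a definition helps: bond orders are Wiberg bond orders in the IAO basis and charges are IAO charges, at B3LYP-D3(BJ)/def2-SVP. Among the forming bonds we meet N4-C8 with a bond order of 0.28 at the transition state and N7-C6 with a bond order of 0.38. In the azide chain and the alkene we meet N4-N1 with a bond order of 1.43, N1-N7 with a bond order of 2.07 and C8-C6 with a bond order of 1.51. N4-C8 has covered 30% of the way to its product bond order, and N7-C6 has covered 38% of the way to its product bond order. On average the two forming bonds stand at 34% of their change in bond order. On the position of the saddle point along the path, the blind forecast that the transition state would be early holds: the saddle point is early.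

Energies come next. The level is ωB97M-V/def2-TZVP//B3LYP-D3(BJ)/def2-SVP in the gas phase, the energies are given in free energy (harmonic, 1 atm) and a barrier is counted from the separated molecules, unless something else is named. Begin with the frontier orbitals of the two partners. The gap from the HOMO of partner A to the LUMO of partner B at B3LYP-D3(BJ)/def2-SVP, 7.4 eV, is larger than the gap from the HOMO of partner B to the LUMO of partner A at B3LYP-D3(BJ)/def2-SVP, 5.8 eV. And how does charge move between them? Partner A has taken up 0.08 e of charge at the transition state, and partner B has given up 0.08 e of charge at the transition state.

Reshaping each molecule for the saddle point has a price. The electronic distortion energy of partner B at B3LYP-D3(BJ)/def2-SVP in the gas phase, 8.0 kcal/mol, is smaller than that of partner A, 21.7 kcal/mol. Set against that price stands an electronic interaction energy of -16.1 kcal/mol between the two distorted partners at the transition state at B3LYP-D3(BJ)/def2-SVP in the gas phase. The whole step, from one side of the arrow to the other, comes with a -13.0 kcal/mol reaction energy at ωB97M-V/def2-TZVP//B3LYP-D3(BJ)/def2-SVP in the gas phase, in free energy (harmonic, 1 atm), between the separate, relaxed molecules of the two sides.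

That brings us to your question about the climb. The electronic profile contains a 13.7 kcal/mol barrier at B3LYP-D3(BJ)/def2-SVP in the gas phase, in electronic energy, above the separated molecules. The free-energy profile, the one to answer you with, contains a 33.7 kcal/mol barrier at ωB97M-V/def2-TZVP//B3LYP-D3(BJ)/def2-SVP in the gas phase, in free energy (harmonic, 1 atm), above the separated molecules. The blind forecast of 29.0 kcal/mol for the barrier in free energy (harmonic, 1 atm) above the separated molecules at ωB97M-V/def2-TZVP//B3LYP-D3(BJ)/def2-SVP in the gas phase lies 4.7 kcal/mol under the calculated value.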